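`C[C@H]1[C@H](Cl)[C@@H:8]2[C:6](=O)[O:9][C@H:1]1[CH:2]=[CH:3]2`

I start with what is drawn. C8 carries the carbonyl carbon C6 and sits next to the ring carbon that bears the chlorine. C1 carries the ring oxygen O9 and sits next to the ring carbon that bears the methyl group. C6 and O9 are bonded to each other, and C6 also carries a carbonyl oxygen. That makes a lactone bridge between C1 and C8. The other bridge runs through C2 and C3, which share a drawn double bond.

I write the step down: `C[C@H]1[C@H](Cl)[C@@H:8]2[C:6](=O)[O:9][C@H:1]1[CH:2]=[CH:3]2>>O=[C:6]=[O:9].C[C@H]1[C@H](Cl)[CH:8]=[CH:3][CH:2]=[CH:1]1`.

I read the changes one at a time. C8-C6 breaks. C1-O9 breaks. Two bonds break, and C6 leaves with both of its oxygens. O9-C6 rises to a double bond. The six carbons left behind stay in one ring. C8-C3 rises to a double bond, C2-C1 rises to a double bond, and C3-C2 drops to a single bond. I commit to that reading.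

The step drawn here, read from left to right, is a retro-Diels-Alder loss of carbon dioxide from the bicyclic adduct of a 2-pyrone and an alkene.

Now the height of the climb, and the forecaster's thinking comes first. The forecaster reasoned that carbon dioxide was about as stable a fragment as could leave. That should have helped the step along. The forecaster reasoned that two sigma bonds must stretch at one transition state, and that this would hold the barrier up.

The far side gets the same treatment. The forecaster argued that the two lost single bonds would be repaid by the pi bonds of carbon dioxide and by a conjugated diene. It expected that opening the bicycle would add further driving force. It expected a clearly downhill step on electronic energy alone.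

Time for numbers, with the convention fixed at the outset: what follows is electronic energy at ωB97M-V/def2-TZVP on geometries from B3LYP-D3(BJ)/def2-SVP in the gas phase, with each barrier counted from the reactant at its lowest located minimum, wherever nothing else is named.

The calculation finds a 39.1 kcal/mol barrier above the reactant at its lowest located minimum, in electronic energy at ωB97M-V/def2-TZVP//B3LYP-D3(BJ)/def2-SVP in the gas phase. On the height of the climb: the blind forecast of 32.0 kcal/mol for the barrier in electronic energy above the reactant at its lowest located minimum at ωB97M-V/def2-TZVP//B3LYP-D3(BJ)/def2-SVP in the gas phase proved 7.1 kcal/mol too low.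

Where does the count start? One molecule goes in. The path also has its own end on the reactant side, and from there I read a 39.1 kcal/mol barrier above the minimum at the reactant end of the path, in electronic energy at ωB97M-V/def2-TZVP//B3LYP-D3(BJ)/def2-SVP in the gas phase.

Next I keep the structures and change the level. One set of structures, the saddle point and the minima on both sides as optimised at B3LYP-D3(BJ)/def2-SVP, gives a barrier in electronic energy above the reactant at its lowest located minimum in the gas phase of 32.1 kcal/mol at B3LYP-D3(BJ)/def2-SVP, 31.6 kcal/mol at B3LYP-D3(BJ)/6-31G(d), 29.7 kcal/mol at B3LYP-D3(BJ)/def2-TZVP, 35.8 kcal/mol at PBE0-D3(BJ)/def2-TZVP and 39.1 kcal/mol at ωB97M-V/def2-TZVP.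

Now I take the shifts one by one. Staying with the functional of the geometry, set against B3LYP-D3(BJ)/def2-SVP, B3LYP-D3(BJ)/6-31G(d)//B3LYP-D3(BJ)/def2-SVP moves the barrier, counted from the reactant at its lowest located minimum, by 0.5 kcal/mol: the two values count as about the same; both barriers are in electronic energy in the gas phase. The second basis set comes next: set against B3LYP-D3(BJ)/def2-SVP, B3LYP-D3(BJ)/def2-TZVP//B3LYP-D3(BJ)/def2-SVP lowers the barrier, counted from the reactant at its lowest located minimum, by 2.4 kcal/mol; both barriers are in electronic energy in the gas phase. Changing the functional as well, set against B3LYP-D3(BJ)/def2-SVP, PBE0-D3(BJ)/def2-TZVP//B3LYP-D3(BJ)/def2-SVP raises the barrier, counted from the reactant at its lowest located minimum, by 3.7 kcal/mol; both barriers are in electronic energy in the gas phase.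

Last, I ask where the step leads. The step comes with a -5.9 kcal/mol reaction energy between the minima at the two ends of the path, in electronic energy at ωB97M-V/def2-TZVP//B3LYP-D3(BJ)/def2-SVP in the gas phase. I also note a -9.4 kcal/mol reaction energy between the minima at the two ends of the path, in electronic energy at B3LYP-D3(BJ)/def2-SVP in the gas phase. I finish the count with a -2.5 kcal/mol reaction energy between the separate, relaxed molecules of the two sides, in electronic energy at ωB97M-V/def2-TZVP//B3LYP-D3(BJ)/def2-SVP in the gas phase. The blind forecast of -15.0 kcal/mol for the reaction energy in electronic energy between the separate, relaxed molecules of the two sides at ωB97M-V/def2-TZVP//B3LYP-D3(BJ)/def2-SVP in the gas phase proved 12.5 kcal/mol too low.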